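Here is `C#C[C:1](=[O:2])[NH:5][c:6]1ccc(Nc2nccc(Nc3cc(C4CC4)[nH]n3)n2)c[cH:4]1`, case A. Begin at the cyclopropyl ring at the far end, step onto the pyrazole that carries it, cross a linking nitrogen to the pyrimidine, cross another linking nitrogen to the benzene ring, and go straight across that ring to C6. There C6 holds N5, N5 holds H5 and C1, and C1 holds O2 and an alkyne.

Beside it lies `O=C(O)c1[nH]c2cc(Cl)ccc2[c:12]1[NH:8][C:7](=[O:9])[c:11]1ccccc1`, case B. Begin at the chlorine on the benzene half of an indole, walk round into the pyrrole half, and stop at C12, whose neighbour in the ring carries the carboxylic acid. There C12 holds N8, N8 holds H8 and C7, and C7 holds O9 and C11 of a phenyl ring.

The step, each time, is a rotation about the bond from carbon to nitrogen of an N-aryl amide. In both drawings the amide nitrogen carries a hydrogen, an aromatic carbon and a carbonyl carbon, and the carbonyl carbon carries an oxygen and a carbon substituent, the same set of neighbours around the axis. Both energies and geometries were obtained with OrbMol v2, a neural network potential. The differences lie on those neighbours: the carbonyl of case A bears the alkyne where case B bears a phenyl ring, and C6 has ring neighbours carrying only hydrogens, where C12 sits beside the acid-bearing carbon and a ring-fusion carbon of the indole.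

Gas-phase electronic energy is meant, measured from the starting form. The turn crosses a saddle point 18.1 kcal/mol above the start for case A and leaves a return barrier of case A of 17.0 kcal/mol. A single starting conformer stands behind each barrier. The end of case A lies 1.1 kcal/mol above the start. The side of O2 of case A is held by C6 at the start and by H5 at the end. The torsion O2-C1-N5-H5 of case A goes from about 180° at the start to 70° at the saddle point and to about 5° at the end. The torsion O2-C1-N5-C6 of case A moves from about 0° through -63° at the saddle to about 175°. The potential was fitted to ωB97M-V/def2-TZVPD. C1-N5 of case A moves from 1.36 Å through 1.43 Å at the saddle to 1.36 Å. A turn about N5-C6 of case A comes with the motion. At the saddle point the twist about N5-C6 (zero when flat) of case A comes to about 25°; it is about 0° at the start and about 65° at the end. At the transition state C6 and H5 of case A straddle the carbonyl plane and lean toward O2. The angle sum at N5 of case A reads about 345° at the saddle point, against 360° at the start and 360° at the end. At the start C1-O2 of case A is 1.21 Å, at the transition state 1.20 Å, at the end 1.21 Å. Each molecule has a single located saddle point here, and others may exist.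

Now the indole amide, which takes a climb of 12.9 kcal/mol to the saddle point for case B. The second minimum of case B sits 3.8 kcal/mol above the first. At the start C12 of case B stands on the side of O9, and at the end H8 does. C7-N8 of case B goes from 1.37 Å at the start to 1.45 Å in the transition state and to 1.38 Å at the end. The group joined through N8-C12 of case B turns as well. C7-C11 of case B turns as well on the way.

The barrier of case A is 5.2 kcal/mol higher than that of case B. Read that gap with the whole drawings in view: the pyrazole and pyrimidine chain hangs from the benzene ring of the one, and the chlorine sits out on the indole of the other. The molecules differ in more than the groups next to the axis.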